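`COC(=O)C[C:4]#[C:9][CH2:6][O:1][S@@:8](=O)c1ccccc1`

Five atoms form the ring at the saddle point of this step, C4, C9, C6, O1 and S8: `COC(=O)C[C:4]#[C:9][CH2:6][O:1][S@@:8](=O)c1ccccc1>>COC(=O)C[C:4](=[C:9]=[CH2:6])[S@:8](=O)(c1ccccc1)=[O:1]`. The step drawn here, read from left to right, is a [2,3] rearrangement of a propargyl sulfinate to an allenyl sulfone.

Read the left side atom by atom. S8 carries the phenyl ring, an oxygen of its own and O1. O1 is bonded to C6, a methylene carbon, and C6 is joined to C9. C9 is tied by a triple bond to C4, which holds the methylene group bearing the methyl ester. On the right side S8 is bonded to C4, and C6 has lost O1. So C4-S8 forms and C6-O1 breaks. O1-S8 rises to a double bond, and C9-C6 rises to a double bond. C4-C9 is a triple bond on the left and a double bond on the right, and the three carbons end as an allene.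

The saddle point and the minima on both sides were optimised at B3LYP-D3(BJ)/def2-SVP in the gas phase; the other levels are single points on those structures. Three plain questions come before any planning around this step. How high is the barrier? How far apart do the levels put that number? Where does the product stand against the reactant at each level?

Barriers are counted from the reactant at its lowest located minimum; unless something else is named they are given in electronic energy, in the gas phase, at B3LYP-D3(BJ)/def2-SVP. For this step the geometry's own level gives a barrier of 30.6 kcal/mol at B3LYP-D3(BJ)/def2-SVP in the gas phase, in electronic energy, above the reactant at its lowest located minimum. The first single point on those structures brings a barrier of 28.8 kcal/mol at B3LYP-D3(BJ)/6-31G(d)//B3LYP-D3(BJ)/def2-SVP in the gas phase, in electronic energy, above the reactant at its lowest located minimum. The second, with another functional and basis set in its name, comes to a barrier of 29.4 kcal/mol at M06-2X/def2-TZVP//B3LYP-D3(BJ)/def2-SVP in the gas phase, in electronic energy, above the reactant at its lowest located minimum.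

Now the product end of the step, the allenyl sulfone set against the propargyl sulfinate. The geometry's own level has a reaction energy of -3.1 kcal/mol at B3LYP-D3(BJ)/def2-SVP in the gas phase, in electronic energy, between the reactant and the product, each at its lowest located minimum. The first single point brings a reaction energy of -6.8 kcal/mol at B3LYP-D3(BJ)/6-31G(d)//B3LYP-D3(BJ)/def2-SVP in the gas phase, in electronic energy, between the reactant and the product, each at its lowest located minimum. The second comes to a reaction energy of -11.6 kcal/mol at M06-2X/def2-TZVP//B3LYP-D3(BJ)/def2-SVP in the gas phase, in electronic energy, between the reactant and the product, each at its lowest located minimum.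

Back to the barrier, with each single point set against the geometry's own level. Going from B3LYP-D3(BJ)/def2-SVP to B3LYP-D3(BJ)/6-31G(d)//B3LYP-D3(BJ)/def2-SVP, in electronic energy in the gas phase, lowers the barrier, counted from the reactant at its lowest located minimum, by 1.8 kcal/mol. Then the second single point. Going from B3LYP-D3(BJ)/def2-SVP to M06-2X/def2-TZVP//B3LYP-D3(BJ)/def2-SVP, in electronic energy in the gas phase, lowers the barrier, counted from the reactant at its lowest located minimum, by 1.2 kcal/mol.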